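What sits on the reacting atoms can be read from the reaction as drawn: `[CH2:9]=[N+:1]=[N-:2].CN(C)C(=O)[C:5](C)=[CH2:4]>>CN(C)C(=O)[C@:5]1(C)[N:2]=[N:1][CH2:9][CH2:4]1`. As drawn, from left to right, this step is a 1,3-dipolar cycloaddition of a diazo compound to an alkene.

C9 of diazomethane, `[CH2:9]=[N+:1]=[N-:2]`, bears two hydrogens and no other group. It is doubly bonded to N1, which carries a formal positive charge, and N1 is in turn joined to the terminal N2, which carries a formal negative charge. The alkene `[CH2:4]=[C:5](C)C(=O)N(C)C` is the dimethylamide of methacrylic acid. Its two alkene carbons differ as drawn. C4 is a methylene end with two hydrogens. C5 bears a methyl group and the carbonyl carbon of the amide, whose nitrogen carries two methyl groups; the dimethylamide group thus stands directly on a reacting atom.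

Two new bonds link the molecules. C9-C4 forms, joining the carbon end of the diazo compound to the methylene end of the alkene. N2-C5 forms, joining the terminal nitrogen to the substituted alkene carbon. C9-N1 drops to a single bond. C4-C5 drops to a single bond.

The product `CN(C)C(=O)[C@@:5]1(C)[CH2:4][CH2:9][N:1]=[N:2]1` holds a new five-membered ring of C5, N2, N1, C9 and C4, with a double bond between N1 and N2 and no formal charge on either nitrogen. C9 and C4 are now ring methylene groups, and C5 is a ring carbon with four different substituents, namely N2, C4, the methyl group and the dimethylamide carbonyl, drawn with one configuration.

In this class two molecules meet at the saddle point; level, geometries and harmonic frequencies: B3LYP-D3(BJ)/def2-SVP, gas phase; both barriers count from the separated molecules. Added here is the change in zero-point energy, the energy that a molecule's vibrations keep even at absolute zero. In electronic energy 10.1 kcal/mol, with zero-point energy 12.3 kcal/mol: this reaction's correction comes to +2.2 kcal/mol. Over 641 counted reactions of the class: a median of +1.6 kcal/mol, +1.2 kcal/mol to +2.0 kcal/mol for four in five. Adding 1.6 kcal/mol to the electronic barrier of each of these reactions gave the one with zero-point energy to within 0.4 kcal/mol in at least four cases in five: the margin to keep. This reaction's own sum, 11.7 kcal/mol, misses the computed 12.3 kcal/mol by 0.6 kcal/mol: outside the margin.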